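As a bench chemist I start with what sits on the atoms that react. Take the ring `C[c:4]1[n:2][cH:1][cH:9][n:11][n:10]1`: six atoms, three of them nitrogens (N2, N10 and N11), with a methyl group on C4 and one hydrogen on C9. Its partner is the aldehyde `C[C:3](C=O)=[CH2:5]`, which has a methyl group and the aldehyde group on C3, while the other alkene carbon, C5, is a methylene end. The product side is a single molecule, `C[C@:4]12[N:2]=[CH:1][C@H:9]([N:11]=[N:10]1)[CH2:5][C@@:3]2(C)C=O`. The step drawn here, read from left to right, is a Diels-Alder reaction of an azine with an alkene or allene.

Two bonds are new on the product side: C4-C3, which joins two carbons that each carry a methyl group and no hydrogen, and C9-C5, which joins a carbon with one hydrogen to the methylene end. No link between two atoms is gone outright. The double bond C3-C5 drops to a single bond. The ring of the left side has become a bicyclic product with C4 and C9 as its bridgeheads, and each of the three bridges between them holds two atoms: N2 and C1, N10 and N11, C3 and C5. Inside this frame, N2-C1 and N10-N11 are drawn as double bonds, and C4-N2, C4-N10, N11-C9 and C1-C9 as single bonds.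

Throughout this class two molecules become one; each reaction energy is the difference between the separate, relaxed molecules of the two sides: what the product side has, less what the reactant side has; energies, geometries and harmonic frequencies alike come from B3LYP-D3(BJ)/def2-SVP, gas phase. The correction of this step is +4.0 kcal/mol: its reaction energy is -8.3 kcal/mol in electronic energy and -4.3 kcal/mol with zero-point energy. The correction is a change in zero-point energy, the energy that every vibration keeps even at absolute zero: where two molecules join, part of their translation and rotation turns into new vibrations, which add to the product side's zero-point energy. For the 22,029 computed steps of whatever class in which two molecules become one, the largest with 28 non-hydrogen atoms, around a median of +4.5 kcal/mol, four in five of the corrections lie from +3.4 kcal/mol to +5.6 kcal/mol; so a step of no known class is estimated by its electronic reaction energy plus 4.5 kcal/mol, with 1.1 kcal/mol as the margin. That count is mostly of cycloadditions, though, and a whole class of any kind can lie outside its margin. The 586 steps counted for this class have their median correction at +4.1 kcal/mol, and four in five of the corrections lie between +3.6 kcal/mol and +4.6 kcal/mol; the step told here stands inside that range. The reaction energy with zero-point energy of a further step of this class is estimated by its electronic reaction energy plus 4.1 kcal/mol, the margin being 0.5 kcal/mol, that range's farthest reach from its median; what the margin covers is the correction's spread, not the error of a reaction energy. The coarser rule, worked on this step, gives -3.8 kcal/mol where the calculation has -4.3 kcal/mol: 0.5 kcal/mol apart, inside the coarser rule's margin of 1.1 kcal/mol. The class's rule on this step: -8.3 kcal/mol plus 4.1 kcal/mol gives -4.2 kcal/mol, 0.1 kcal/mol from the computed -4.3 kcal/mol, inside the class's margin of 0.5 kcal/mol; the nearer estimate is the class's.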